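What's drawn, for later me: `c1ccc([C@H:8]2O[CH2:4][CH:1]=[CH:5]2)nc1>>c1ccc(-[c:8]2o[cH:4][cH:1][cH:5]2)nc1.[H][H]`. C8 carries the pyridine ring, joined through the ring carbon next to the nitrogen, and it also holds H8, the ring oxygen and C5. C4 stands on the other side of that oxygen and carries H4 plus another hydrogen, which is still there on the right-hand side. C1 and C5 share the ring's double bond, with C5 joined to C8 and C1 joined to C4. The ring on the left is five-membered: four carbons and one oxygen. So both departing hydrogens come from the two carbons that flank the oxygen.

Bond changes, read from the two sides: H8-C8 breaks, C4-H4 breaks and H8-H4 forms. Inside the ring, C8-C5 and C1-C4 gain double-bond character, and C5-C1 drops to a single bond. The pyridine ring is drawn the same on both sides.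

The step drawn here, read from left to right, is a loss of dihydrogen from a five-membered ring (a 1,4-elimination across the ring).

Open questions: how high is the saddle point for this step, and how far does that number differ from level to level? And what about the energy between the two sides?

The saddle point and the minima on both sides were optimised at B3LYP-D3(BJ)/def2-SVP, and every other level here is a single point on those geometries. My order of levels, one functional after another and one basis set after another: B3LYP-D3(BJ)/def2-TZVP, then M06-2X/6-31G(d), then M06-2X/6-311+G(d,p).

For the energies, what follows is electronic energy at B3LYP-D3(BJ)/def2-SVP in the gas phase wherever nothing else is named, with each barrier counted from the reactant at its lowest located minimum. On the geometry's own level, the calculation finds a barrier in electronic energy above the reactant at its lowest located minimum at B3LYP-D3(BJ)/def2-SVP in the gas phase that comes to 48.7 kcal/mol. The first single point carries a barrier in electronic energy above the reactant at its lowest located minimum at B3LYP-D3(BJ)/def2-TZVP//B3LYP-D3(BJ)/def2-SVP in the gas phase that comes to 50.4 kcal/mol. Next comes a barrier in electronic energy above the reactant at its lowest located minimum at M06-2X/6-31G(d)//B3LYP-D3(BJ)/def2-SVP in the gas phase that comes to 54.1 kcal/mol. The remaining one has a barrier in electronic energy above the reactant at its lowest located minimum at M06-2X/6-311+G(d,p)//B3LYP-D3(BJ)/def2-SVP in the gas phase that comes to 54.1 kcal/mol.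

Now the two ends of the step, with furan-bearing product and dihydrogen on the right. The starting entry is a reaction energy in electronic energy between the separate, relaxed molecules of the two sides at B3LYP-D3(BJ)/def2-SVP in the gas phase that comes to 7.9 kcal/mol. Keeping the same order, the next entry is a reaction energy in electronic energy between the separate, relaxed molecules of the two sides at B3LYP-D3(BJ)/def2-TZVP//B3LYP-D3(BJ)/def2-SVP in the gas phase that comes to 7.7 kcal/mol. Then comes a reaction energy in electronic energy between the separate, relaxed molecules of the two sides at M06-2X/6-31G(d)//B3LYP-D3(BJ)/def2-SVP in the gas phase that comes to 11.3 kcal/mol. The remaining entry is a reaction energy in electronic energy between the separate, relaxed molecules of the two sides at M06-2X/6-311+G(d,p)//B3LYP-D3(BJ)/def2-SVP in the gas phase that comes to 11.2 kcal/mol.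

Back to the barrier, and to the differences from level to level, in the same order as before. Set against B3LYP-D3(BJ)/def2-SVP, B3LYP-D3(BJ)/def2-TZVP//B3LYP-D3(BJ)/def2-SVP raises the barrier, counted from the reactant at its lowest located minimum, by 1.6 kcal/mol, both in electronic energy in the gas phase. Set against B3LYP-D3(BJ)/def2-SVP, M06-2X/6-31G(d)//B3LYP-D3(BJ)/def2-SVP raises the barrier, counted from the reactant at its lowest located minimum, by 5.3 kcal/mol, both in electronic energy in the gas phase. Set against B3LYP-D3(BJ)/def2-SVP, M06-2X/6-311+G(d,p)//B3LYP-D3(BJ)/def2-SVP raises the barrier, counted from the reactant at its lowest located minimum, by 5.3 kcal/mol, both in electronic energy in the gas phase.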